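What are the barrier, the lengths of the forming bonds at the transition state and the position of that transition state on the path for the step `C1C[C:5]([CH:7]=[CH2:8])=[CH:6]C1.C[C:4]#[C:2]C#N>>C[C:4]1=[C:2](C#N)[CH2:8][CH:7]=[C:5]2CCC[C@H:6]21`?

The forecaster could see the two structures, the bonds that change, the level and the medium; the numbers of the calculation stayed hidden from it. As drawn, from left to right, this step is a Diels-Alder reaction with an alkyne as the dienophile. Partner A is `[CH2:8]=[CH:7][C:5]1=[CH:6]CCC1`, which bears C5, C6, C7 and C8, and partner B is `C[C:4]#[C:2]C#N`, which bears C2 and C4. In partner A, C5 stands in the five-membered ring, where it is double-bonded to C6, and it carries the vinyl group. C7 links C5 to the terminal methylene C8, so the chain C6, C5, C7, C8 is conjugated. In partner B the methyl group sits on C4 and the cyano group on C2. Two bonds form, C8-C2 and C6-C4, and they close a six-membered ring that shares C5 and C6 with the five-membered ring. In the drawing C7-C5 rises to a double bond, C8-C7 and C5-C6 drop to single bonds, and the triple bond C2-C4 ends as a double bond.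

The forecaster reasoned that the cyano group would activate the alkyne and that the alkyl-substituted diene would be rich in electrons. It reasoned that an alkyne should pay more than the best alkene dienophiles to bend its substituents out of line. It thought the methyl group on C4 would add resistance at that end. The forecaster concluded with one figure for the barrier from these features. The forecaster expected the two new bonds to differ at the transition state. It reasoned that the terminal methylene C8 would be the natural nucleophilic end of the diene and that the cyano group would polarise C2, mistaking C2 for the electrophilic end of the alkyne, which is in fact the far carbon, C4. On that premise, C8-C2 should be the shorter contact. It thought C6-C4 would trail, with a ring-fusion carbon at one end and a methyl-bearing alkyne carbon at the other. The forecaster pictured a central transition state, with both distances still beyond bonded lengths and the diene and alkyne already bent.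

The optimised saddle point has a C8-C2 distance of 2.35 Å at the transition state. The forecast of 2.15 Å for C8-C2 turned out 0.20 Å too short. For the other new bond the same structure shows a C6-C4 distance of 2.28 Å. The forecast of 2.35 Å for C6-C4 turned out 0.07 Å too long, which counts as a hit. The guess that C8-C2 would be the shorter contact does not hold: C6-C4 is slightly shorter. The finished ring has a C8-C2 distance of 1.52 Å at the product end of the path and a C6-C4 distance of 1.51 Å.

The calculation locates a single imaginary frequency of 407i cm-1 at this point. C8-C2 makes up 51% of the stretching of the two forming bonds in the imaginary mode, and C6-C4 makes up 49% of the stretching of the two forming bonds in the imaginary mode. The path has a single stage, and along the path C6-C4 and C8-C2 change together.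

Next comes the electronic picture of the saddle point. The charges are IAO charges and the bond orders are of Wiberg's kind, in the IAO basis, at B3LYP-D3(BJ)/def2-SVP. The new bonds carry a bond order of 0.25 for C8-C2 at the transition state and a bond order of 0.31 for C6-C4. Inside partner A the structure has a bond order of 1.31 for C7-C5, a bond order of 1.59 for C8-C7 and a bond order of 1.48 for C5-C6. Partner B has a bond order of 2.31 for C2-C4. C8-C2 stands at 25% of its change in bond order, and C6-C4 stands at 30% of its change in bond order. On average the two forming bonds stand at 28% of their change in bond order, with a synchronicity of 0.90 at the transition state. The blind forecast that the transition state would be central does not hold: the saddle point is early.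

The energies remain. Unless the sentence names something else, read every energy as electronic energy at ωB97M-V/def2-TZVP on geometries from B3LYP-D3(BJ)/def2-SVP in the gas phase and every barrier as measured from the separated molecules. Over the whole step the calculation gives a reaction energy of -61.8 kcal/mol between the separate, relaxed molecules of the two sides, in electronic energy at ωB97M-V/def2-TZVP//B3LYP-D3(BJ)/def2-SVP in the gas phase. Between the frontier orbitals of the two partners, the gap from the HOMO of partner A to the LUMO of partner B at B3LYP-D3(BJ)/def2-SVP, 4.8 eV, is smaller than the gap from the HOMO of partner B to the LUMO of partner A at B3LYP-D3(BJ)/def2-SVP, 7.2 eV. For the cost of reaching the saddle point, the 15.0 kcal/mol of electronic energy to distort partner A, the 17.1 kcal/mol of electronic energy to distort partner B and the electronic interaction energy of -15.5 kcal/mol between them add up to the barrier of 16.6 kcal/mol in electronic energy above the separated molecules at B3LYP-D3(BJ)/def2-SVP in the gas phase. On the height of the climb, the barrier in electronic energy above the separated molecules in the gas phase, always with the saddle point and the minima on both sides as optimised at B3LYP-D3(BJ)/def2-SVP, comes to 16.6 kcal/mol at B3LYP-D3(BJ)/def2-SVP, 21.9 kcal/mol at M06-2X/def2-TZVP, 15.2 kcal/mol at PBE0-D3(BJ)/def2-SVP, 20.4 kcal/mol at ωB97X-D/def2-SVP and 21.8 kcal/mol at ωB97M-V/def2-TZVP. The blind forecast of 21.0 kcal/mol for the barrier in electronic energy above the separated molecules at ωB97M-V/def2-TZVP//B3LYP-D3(BJ)/def2-SVP in the gas phase turned out 0.8 kcal/mol too low, which counts as a hit.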